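`COC(=O)[N-:5]/[N+:1](C)=[N:9]/C.FC(F)(F)[C:2]#[CH:4]`

Student: What changes in this ring closure when the methoxycarbonyl group on N5 is replaced by a trifluoroacetyl group?

Tutor: Let us begin with the drawings. The methoxycarbonyl member starts from `C/[N:9]=[N+:1](\C)[N-:5]C(=O)OC`, and the trifluoroacetyl member starts from `C/[N:9]=[N+:1](\C)[N-:5]C(=O)C(F)(F)F`. Both hold a chain of three nitrogens, N9, N1 and N5. N9 and N1 each carry a methyl group, N1 has the formal plus charge, and N5 has the formal minus charge and the group that we vary. The other reactant is the same in both members, `[CH:4]#[C:2]C(F)(F)F`, with the trifluoromethyl group on C2 and a hydrogen on C4.

Now write out the step: `COC(=O)[N-:5]/[N+:1](C)=[N:9]/C.FC(F)(F)[C:2]#[CH:4]>>COC(=O)[N:5]1[N:1](C)[N:9](C)[C:2](C(F)(F)F)=[CH:4]1`. Two bonds form, N9-C2 and N5-C4, and a ring of five atoms closes. N9-N1 is a double bond as drawn and drops to a single bond. C2-C4 is a triple bond in the reactant and a double bond in the product.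

The change therefore sits directly on N5, an atom that gains a bond. N9 lies at the other end of the chain, with N1 between the two. That leaves several questions open. What does the change do to the barrier? Does N5-C4, on the changed atom, shift at the transition state? Does N9-C2 shift with it? What charge sits on N5, and where does the step end?

We need a common footing for the energies: unless something else is named, an energy here is an electronic energy at ωB97M-V/def2-TZVP on geometries from B3LYP-D3(BJ)/def2-SVP in the gas phase, and a barrier is counted from the separated molecules. In the calculation, from the trifluoroacetyl member to the methoxycarbonyl member the barrier in electronic energy above the separated molecules at ωB97M-V/def2-TZVP//B3LYP-D3(BJ)/def2-SVP in the gas phase goes down by 1.9 kcal/mol, from 7.9 kcal/mol to 6.0 kcal/mol.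

Next come the transition states, and one more convention: by bond order is meant the Wiberg bond order in the IAO basis, by charge the IAO charge, at B3LYP-D3(BJ)/def2-SVP. As for their position on the path, the transition state is early in both members.

Start with N5-C4, the bond on the changed atom. In the optimised structures, the two members are about the same in the N5-C4 distance, the charge on N9, the charge on C2 and the charge on C4, all at the transition state. Turn then to the other end of the chain, where N9-C2 at the transition state of the trifluoroacetyl member, 2.18 Å, is shorter than that bond at the transition state of the methoxycarbonyl member, 2.22 Å.

Now hold the two new bonds against each other inside each structure. N9-C2 at the transition state of the methoxycarbonyl member, 2.22 Å, is longer than N5-C4, 2.12 Å. N9-C2 at the transition state of the trifluoroacetyl member, 2.18 Å, is longer than N5-C4, 2.11 Å, and N5-C4 and N9-C2 are about equally far along at the transition state of the trifluoroacetyl member.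

Back on the atom that carries the group, the charge on N5 at the transition state of the trifluoroacetyl member, -0.24 e, is more positive than that at the transition state of the methoxycarbonyl member, -0.27 e.

Then comes the end of the step, the ring itself: the reaction energy in electronic energy between the separate, relaxed molecules of the two sides at ωB97M-V/def2-TZVP//B3LYP-D3(BJ)/def2-SVP in the gas phase for the trifluoroacetyl member, -65.2 kcal/mol, is higher than that for the methoxycarbonyl member, -68.9 kcal/mol.

A second look at the two barriers closes the comparison: the barrier in electronic energy above the separated molecules at B3LYP-D3(BJ)/def2-SVP in the gas phase for the trifluoroacetyl member, 1.7 kcal/mol, and that for the methoxycarbonyl member, 0.7 kcal/mol, are about the same.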